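The ketene `CO[C:8](C)=[C:7]=O` bears a methoxy group and a methyl group on C8, and its central carbon C7 is doubly bonded both to C8 and to the terminal oxygen. The aldehyde `FC(F)C[CH:5]=[O:3]` bears a hydrogen and a methylene group on C5, that methylene group leads on to a carbon with two fluorines and one hydrogen, and O3 is the carbonyl oxygen. The product is `CO[C@@:8]1(C)[C:7](=O)[O:3][C@@H:5]1CC(F)F`. The step drawn here, read from left to right, is a [2+2] cycloaddition of a ketene with a carbonyl compound to a beta-lactone. Two bonds form: C8-C5 is a new bond from the substituted ketene carbon to the aldehyde carbon, and C7-O3 is a new bond from the central ketene carbon to the aldehyde oxygen. The C8-C7 bond drops to a single bond, and the C5-O3 bond drops to a single bond. The new ring holds four atoms, three carbons and one oxygen. Neither reactant has a stereocentre, whereas the product is drawn with a defined configuration at C8 and at C5; C7 is the carbonyl carbon of the ring. A reaction energy is the difference between the separate, relaxed molecules of the two sides; both levels are run on one set of geometries, from B3LYP-D3(BJ)/def2-SVP; electronic energies in the gas phase are used throughout. The reaction energy of this step is -36.8 kcal/mol at B3LYP/def2-SVP, -43.4 kcal/mol at B3LYP-D3(BJ)/def2-SVP, a shift of -6.6 kcal/mol. Among the 383 steps counted for this class, the same change of level shifts the reaction energy by -5.6 kcal/mol in the median, by -7.2 kcal/mol to -4.3 kcal/mol in eight of ten; among those counted, this step lies inside that span. As to a further step of the class, take 5.6 kcal/mol off its reaction energy at B3LYP/def2-SVP to estimate the one at B3LYP-D3(BJ)/def2-SVP, usually to within 1.6 kcal/mol (how far the span above reaches from its median); such a margin covers the move from one level to the other and says nothing of the error left at the second. This step by the rule: -36.8 kcal/mol less 5.6 kcal/mol comes to -42.4 kcal/mol, where B3LYP-D3(BJ)/def2-SVP gives -43.4 kcal/mol, a gap of 1.0 kcal/mol, inside the margin.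

How often such an estimate holds was counted on some computed cases of the class; for further cases it may hold less often.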